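How far apart do two kinds of calculation put the barrier of the step `C1O[CH2:1][CH2:6][CH2:2][CH:4]=[CH:3]1>>C(O[CH:1]=[CH2:6])[CH2:3][CH:4]=[CH2:2]`, and what does that give for a next step of its class? The reactant `C1O[CH2:1][CH2:6][CH2:2][CH:4]=[CH:3]1` is a seven-membered ring with one oxygen atom, which is bonded on one side to the reacting atom C1 and on the other to a methylene group that sits on the reacting atom C3. The class of this step gathers steps that start from one molecule, drawn from two public data sets and recomputed alike, in each of which, as here, a carbon-hydrogen bond forms, a carbon-carbon bond breaks, a carbon-hydrogen bond breaks, two carbon-carbon single bonds become double bonds and a carbon-carbon double bond becomes a single bond. The class takes in which changing bonds share an atom and leaves out all else in a structure; in size the members go up to 10 non-hydrogen atoms. C1 carries the ring oxygen and two hydrogens, one of them H1, and is bonded to the methylene carbon C6. C6 is bonded to the methylene carbon C2, and C2 to C4. C4 and C3 are the two carbons of the ring double bond, and each bears one hydrogen. H1 passes from one carbon to another across the ring: the C1-H1 bond breaks and the C3-H1 bond forms. The C6-C2 bond breaks and the ring opens. C6-C1 rises to a double bond, C4-C2 rises to a double bond, and C3-C4 drops to a single bond. At the saddle point the reacting atoms C1, H1, C3, C4, C2 and C6 form a ring of six atoms. The product `[CH2:2]=[CH:4][CH2:3]CO[CH:1]=[CH2:6]` is an open chain: the oxygen now bears a vinyl group, and C3 is a methylene group that bears the former H1 and links the oxygen-bound methylene to a new vinyl end. Counted from the minimum at the reactant end of the path: electronic energies, gas phase, geometries from B3LYP-D3(BJ)/def2-SVP throughout. This step's barrier reads 65.4 kcal/mol at B3LYP/def2-SVP and 64.4 kcal/mol at B3LYP-D3(BJ)/def2-SVP, a move by -1.0 kcal/mol. Over 50 steps of the class, computed alike, that change has a median of -1.0 kcal/mol; its middle eight tenths run from -1.5 kcal/mol to -0.2 kcal/mol: this step lies inside that span. A next step of this class computed alike: its barrier at B3LYP/def2-SVP plus the class's median, give or take 0.8 kcal/mol, is what to expect at B3LYP-D3(BJ)/def2-SVP: it held in eight of ten or more of these steps. This step itself: 65.4 kcal/mol at B3LYP/def2-SVP against 64.4 kcal/mol at B3LYP-D3(BJ)/def2-SVP, 1.0 kcal/mol apart; with the median added 64.4 kcal/mol, 0.0 kcal/mol apart: within the allowance. This step belongs to the 50 steps counted.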